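`C[N+:6](=[CH2:9])[N-:2]C(=O)C(F)(F)F.CO/[CH:4]=[CH:5]/C>>CO[C@H:4]1[CH2:9][N:6](C)[N:2](C(=O)C(F)(F)F)[C@@H:5]1C`

`C[N+:6](=[CH2:9])[N-:2]C(=O)C(F)(F)F.C/[CH:5]=[CH:4]/CO>>C[N:6]1[CH2:9][C@H:4](CO)[C@@H:5](C)[N:2]1C(=O)C(F)(F)F`

One class holds both reactions shown: taken from left to right as drawn, either one is a 1,3-dipolar cycloaddition of an azomethine imine to an alkene.

One change separates the two structures: the group on C4 of the alkene, methoxy in the methoxy member and hydroxymethyl in the hydroxymethyl member. Two molecules stand on the left-hand side of each reaction. One is the azomethine imine, with C9 as its methylene end, N6 carrying a methyl group and the positive charge, and N2 carrying the trifluoroacetyl group and the negative charge. The other is the alkene, whose double bond joins C4 and C5, with a methyl group on C5. The right-hand side of each reaction is one neutral molecule holding a five-membered ring with two adjacent nitrogens. Round the ring, the atoms stand in the order C4, C9, N6, N2, C5. Two bonds form: C9-C4 and N2-C5. C9-N6 drops to a single bond, C4-C5 drops to a single bond, and the formal charges on N6 and N2 are gone. The changed group sits on an atom whose bonds change: C4 carries it on both sides, in the alkene and in the ring. In the methoxy member the oxygen of the group is bonded directly to C4. In the hydroxymethyl member a methylene carbon is bonded to C4, and the hydroxyl oxygen sits on that carbon, one atom off C4.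

Which member has the lower, that is the more negative, reaction energy is said only for differences above 1.0 kcal/mol; one definition serves both members: right-hand side less left-hand side, taken between the separate, relaxed molecules of the two sides; what is compared throughout is the electronic reaction energy in the gas phase; the same structures, those optimised at B3LYP-D3(BJ)/def2-SVP, are used at both levels.

At B3LYP/def2-SVP, -33.0 kcal/mol is computed as the reaction energy of the methoxy member, -37.2 kcal/mol as that of the hydroxymethyl member; the difference comes to 4.2 kcal/mol, and the lower value belongs to the hydroxymethyl member.

The methoxy member has a reaction energy of -41.8 kcal/mol at B3LYP-D3(BJ)/def2-SVP, the hydroxymethyl member one of -46.8 kcal/mol, so that the hydroxymethyl member lies 5.0 kcal/mol lower.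

On paper, the hydroxymethyl member's reaction forwards and the methoxy member's backwards add up to an exchange, whose energy is the hydroxymethyl member's reaction energy less the methoxy member's.

Putting B3LYP-D3(BJ)/def2-SVP in place of B3LYP/def2-SVP shifts the methoxy member's reaction energy by -8.8 kcal/mol and the hydroxymethyl member's by -9.6 kcal/mol; the difference was -4.2 kcal/mol and becomes -5.0 kcal/mol: a change of 0.8 kcal/mol.

From 303 reactions of this class 288 pairs were formed and counted: the median shift of a reaction energy is 8.4 kcal/mol in size, the median change of a difference 0.7 kcal/mol; eight in ten differences change by 1.4 kcal/mol or less; ranking is possible at B3LYP/def2-SVP for 199 pairs: at B3LYP-D3(BJ)/def2-SVP the ranking comes out the same in 174, opposite in 2, too close to call in 23; this pair was itself counted for the class.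

If a pair is a new one of this class, no correction is applied: the difference at B3LYP/def2-SVP is taken over at B3LYP-D3(BJ)/def2-SVP, and eight times out of ten that misses by 1.4 kcal/mol or less; the lower member stays the lower in 174 of 199 pairs that can be ranked; single reaction energies are shifted at least twice as much, 8.4 kcal/mol against 0.7 kcal/mol in the median; the 1.4 kcal/mol reflects how the differences scatter, not how accurate either level is.

Carried over unchanged, this pair's difference would be off by 0.8 kcal/mol, within the 1.4 kcal/mol allowed; and the hydroxymethyl member keeps the lower reaction energy from B3LYP/def2-SVP to B3LYP-D3(BJ)/def2-SVP.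

How often such an estimate holds was counted on some computed cases of the class; for further cases it may hold less often.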